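Start with what the forecaster could see, and what it could not. It had the structures, the bonds that change, the level and the medium in front of it, and it had no number from the calculation at all. So you and I will stand where it stood for a moment. Here is the step as drawn: `[CH2:1]=[NH+:4][CH2-:6].CCC[CH:3]=[CH2:9]>>CCC[C@H:3]1[CH2:6][NH:4][CH2:1][CH2:9]1`. The step drawn here, read from left to right, is a 1,3-dipolar cycloaddition of an azomethine ylide to an alkene. Partner A is `[CH2:1]=[NH+:4][CH2-:6]`, which bears C1, N4 and C6, and partner B is `[CH2:9]=[CH:3]CCC`, which bears C3 and C9.

Now read the drawing with me. What does partner A look like? C1 and C6 are bare methylene ends, both bonded to N4. N4 carries a single hydrogen and the positive charge, and C6 carries the negative one. What about partner B? It is a terminal alkene: C9 is the terminal carbon of the double bond, and C3 carries the propyl group. Which bonds have to form? C1-C9 and C6-C3, two new carbon-carbon bonds, and they close a five-membered ring with N4 in it. As drawn, C1-N4 drops to a single bond, and C9-C3 drops to a single bond as well.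

What would you make of that with no computer at hand? The forecaster reasoned that a dipole with no stabilizing substituents would be an extremely reactive partner. The forecaster expected a low barrier from such a partner. It expected an early transition state with both forming bonds still long. The forecaster reasoned that the propyl group on C3 would hold the bond to that carbon back. It expected C1-C9 to be the shorter contact and C6-C3 the longer one. The forecaster guessed a figure for the barrier and a length for each forming bond.

Now open the calculation. What kind of point is the top of the pass? The optimised saddle point has a single imaginary frequency of 276i cm-1. In this transition state the reacting atoms form a ring of five atoms, in the endo arrangement. The path runs in one stage.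

How long is the contact at the terminal carbon? The optimised structure has C1-C9 measuring 2.51 Å at the transition state. The forecast of 2.22 Å for C1-C9 turned out 0.29 Å too short. And the contact at the carbon with the propyl group? The saddle point has C6-C3 measuring 2.48 Å. The forecast of 2.36 Å for C6-C3 turned out 0.12 Å too short, which counts as a hit. For comparison, the finished ring ends the path with C1-C9 measuring 1.54 Å at the product end of the path and C6-C3 measuring 1.56 Å.

Lengths are one ruler, and bond orders are another. By bond order is meant the Wiberg bond order in the IAO basis, by charge the IAO charge, at B3LYP-D3(BJ)/def2-SVP. The bond order of C1-C9 at the transition state, 0.25, and that of C6-C3, 0.24, are about the same. What has happened inside the partners meanwhile? Partner A holds a C1-N4 bond order of 1.35 at the transition state and an N4-C6 bond order of 1.34, and partner B holds a C9-C3 bond order of 1.69. Where does that place the two new bonds? At the transition state, C1-C9 and C6-C3 are about equally far along, and on average the two forming bonds stand at 22% of their change in bond order at the transition state. The blind forecast that the transition state would be early holds: the saddle point is early.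

Which motion carries the system over the top? C1-C9 makes up 50% of the stretching of the two forming bonds in the imaginary mode, and C6-C3 makes up 50% of the stretching of the two forming bonds in the imaginary mode. Along the path C1-C9 and C6-C3 change together. Does charge cross between the partners? Yes: partner A has given up 0.12 e of charge at the transition state, and partner B has taken up 0.12 e of charge at the transition state.

Now the energies. What follows is electronic energy at ωB97M-V/def2-TZVP on geometries from B3LYP-D3(BJ)/def2-SVP in the gas phase, with each barrier counted from the separated molecules, wherever nothing else is named. What does it cost to bring each partner into its shape at the saddle point? The electronic distortion energy of partner B at B3LYP-D3(BJ)/def2-SVP in the gas phase, 4.3 kcal/mol, is smaller than that of partner A, 5.6 kcal/mol. What comes back from their contact? The calculation gives an electronic interaction energy of -10.9 kcal/mol between the two distorted partners at the transition state at B3LYP-D3(BJ)/def2-SVP in the gas phase. Where does the step end? The step as a whole carries a -72.4 kcal/mol reaction energy at ωB97M-V/def2-TZVP//B3LYP-D3(BJ)/def2-SVP in the gas phase, in electronic energy, between the separate, relaxed molecules of the two sides.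

Finally, how high is the pass? You can count it in two ways. One count comes to a 4.1 kcal/mol barrier at ωB97M-V/def2-TZVP//B3LYP-D3(BJ)/def2-SVP in the gas phase, in electronic energy, above the complex of the two partners. Beside it stands a 1.2 kcal/mol barrier at ωB97M-V/def2-TZVP//B3LYP-D3(BJ)/def2-SVP in the gas phase, in electronic energy, above the separated molecules. The blind forecast of 7.0 kcal/mol for the barrier in electronic energy above the separated molecules at ωB97M-V/def2-TZVP//B3LYP-D3(BJ)/def2-SVP in the gas phase turned out 5.8 kcal/mol too high.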